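`C/[N:2]=[C:9](\C)[C:7](N)=[C:3]=O`

Let us start with the bonds. N2-C3 forms, and that is the only new bond that the drawing asks for. C9-N2 drops to a single bond, C7-C9 rises to a double bond, and C7-C3 drops to a single bond. Nothing breaks outright.

The open chain is `C/[N:2]=[C:9](\C)[C:7](N)=[C:3]=O`. N2 carries a methyl group and is doubly bonded to C9, which carries a methyl group as well. C9 is joined to C7, the carbon with the amino group, and C7 is doubly bonded to C3, which is in turn doubly bonded to oxygen. N2 and C3 are thus the two ends of a chain of four atoms, and joining them gives `C[N:2]1[C:3](=O)[C:7](N)=[C:9]1C`, a four-membered ring with the carbonyl group next to the ring nitrogen.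

At the saddle point the reacting atoms N2, C9, C7 and C3 form a ring of four atoms. The saddle point and the minima on both sides of it are optimised at B3LYP-D3(BJ)/def2-SVP, and every other level we look at is a single point on those geometries.

Now we need energies, and we fix our convention: the level is B3LYP-D3(BJ)/def2-SVP in the gas phase and the energies are given in electronic energy, unless something else is named; a barrier is counted from the minimum at the reactant end of the path.

What do we want to know? How high is the climb to this ring closure? What does the dispersion term do to it? How far does the number differ when we go to the other level?

We take the dispersion term to begin with: at B3LYP-D3(BJ)/def2-SVP, in electronic energy, the D3(BJ) dispersion term moves the barrier, counted from the minimum at the reactant end of the path, by 0.3 kcal/mol, which counts as about the same.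

Then the change of level: going from B3LYP-D3(BJ)/def2-SVP to ωB97M-V/def2-TZVP//B3LYP-D3(BJ)/def2-SVP, in electronic energy in the gas phase, raises the barrier, counted from the minimum at the reactant end of the path, by 1.6 kcal/mol.

With the shifts on the board we write the barriers beside them: the barrier in electronic energy above the minimum at the reactant end of the path in the gas phase, always with the saddle point and the minima on both sides as optimised at B3LYP-D3(BJ)/def2-SVP, comes to 9.1 kcal/mol at B3LYP-D3(BJ)/def2-SVP, 8.9 kcal/mol at B3LYP/def2-SVP and 10.8 kcal/mol at ωB97M-V/def2-TZVP.

That leaves the two ends of the path, open chain against closed ring. How do they compare in energy? At the geometry's own level the calculation finds a -1.3 kcal/mol reaction energy in electronic energy between the minima at the two ends of the path at B3LYP-D3(BJ)/def2-SVP in the gas phase.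

Leaving out the dispersion term, we have a -1.8 kcal/mol reaction energy in electronic energy between the minima at the two ends of the path at B3LYP/def2-SVP//B3LYP-D3(BJ)/def2-SVP in the gas phase.

For the remaining level we write down a -2.7 kcal/mol reaction energy in electronic energy between the minima at the two ends of the path at ωB97M-V/def2-TZVP//B3LYP-D3(BJ)/def2-SVP in the gas phase.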